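How high is the barrier of the step `Cn1cc[n:7]c1.C1C[CH:9]([Cl:8])C1>>Cn1cc[n+:7]([CH:9]2CCC2)c1.[Cl-:8]`, and what does its transition state look like?

The forecaster judged C9 to be a hard target for N7. A secondary carbon should be harder to approach from the back than a methyl or primary carbon, and the four-membered ring should resist flattening at C9.

The step drawn here, read from left to right, is a Menshutkin-type alkylation of an azine or azole at nitrogen by an alkyl halide. Partner A is `Cn1cc[n:7]c1`, which bears N7, and partner B is `[Cl:8][CH:9]1CCC1`, which bears Cl8 and C9. The methyl group stands on the other ring nitrogen of partner A, and C9 is the ring carbon of partner B that bears Cl8. N7-C9 forms and C9-Cl8 breaks; the products are `Cn1cc[n+](C2CCC2)c1` and `[Cl-]`.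

Chloride should be a moderate leaving group. A neutral azole nitrogen should attack with modest strength, and the forecaster mistakenly thought that the methylated ring nitrogen should weaken it further, though that nitrogen is a π donor that strengthens N7 as a nucleophile. The forecaster concluded that all of these features should add to the barrier. For the saddle point, the forecaster pictured a carbon-chlorine bond stretched beyond its normal length and a new nitrogen-carbon bond that would still be long. The forecaster reasoned that the products would lie not very far below the neutral molecules, and that bond breaking at the secondary carbon would lag. It concluded that the transition state would be central.

Now to the calculation. What follows is electronic energy at ωB97M-V/def2-TZVP on geometries from B3LYP-D3(BJ)/ma-def2-SVP (with p functions on hydrogen) in a conductor-like polarizable continuum model of acetonitrile, with each barrier counted from the separated molecules, wherever nothing else is named; the geometries were optimised in that medium too. A first estimate of the climb is a 16.9 kcal/mol barrier at B3LYP-D3(BJ)/ma-def2-SVP (with p functions on hydrogen) in a conductor-like polarizable continuum model of acetonitrile, in electronic energy, above the separated molecules. The energies on which the answer rests give a 24.2 kcal/mol barrier at ωB97M-V/def2-TZVP//B3LYP-D3(BJ)/ma-def2-SVP (with p functions on hydrogen) in a conductor-like polarizable continuum model of acetonitrile, in electronic energy, above the separated molecules. The blind forecast of 27.0 kcal/mol for the barrier in electronic energy above the separated molecules at ωB97M-V/def2-TZVP//B3LYP-D3(BJ)/ma-def2-SVP (with p functions on hydrogen) in a conductor-like polarizable continuum model of acetonitrile was 2.8 kcal/mol too high. The step as a whole comes out with a reaction energy of -15.8 kcal/mol at ωB97M-V/def2-TZVP//B3LYP-D3(BJ)/ma-def2-SVP (with p functions on hydrogen) in a conductor-like polarizable continuum model of acetonitrile, in electronic energy, between the separate, relaxed molecules of the two sides.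

For the frontier orbitals, the gap from the HOMO of partner A to the LUMO of partner B at B3LYP-D3(BJ)/ma-def2-SVP (with p functions on hydrogen), 6.7 eV, is smaller than the gap from the HOMO of partner B to the LUMO of partner A at B3LYP-D3(BJ)/ma-def2-SVP (with p functions on hydrogen), 8.1 eV. Reshaping the two partners is the next question: the electronic distortion energy of partner A at B3LYP-D3(BJ)/ma-def2-SVP (with p functions on hydrogen) in a conductor-like polarizable continuum model of acetonitrile, 0.2 kcal/mol, is smaller than that of partner B, 24.9 kcal/mol. Once distorted, the partners meet with an electronic interaction energy of -8.1 kcal/mol between the two distorted partners at the transition state at B3LYP-D3(BJ)/ma-def2-SVP (with p functions on hydrogen) in a conductor-like polarizable continuum model of acetonitrile.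

The geometry around C9 comes next. The path starts with C9-Cl8 measuring 1.83 Å at the reactant end of the path, and the optimised saddle point has C9-Cl8 measuring 2.47 Å at the transition state. The forecast of 2.35 Å for C9-Cl8 was 0.12 Å too short, which counts as a hit. On the nitrogen side, the path ends with N7-C9 measuring 1.47 Å at the product end of the path and passes through N7-C9 measuring 2.33 Å at the transition state. The forecast of 2.05 Å for N7-C9 was 0.28 Å too short. The three reacting atoms span an angle N7-C9-Cl8 of 157° at the transition state.

The charges are IAO charges and the bond orders are of Wiberg's kind, in the IAO basis, at B3LYP-D3(BJ)/ma-def2-SVP (with p functions on hydrogen). The leaving chlorine has a charge of -0.19 e on Cl8 at the reactant end of the path, against a charge of -0.72 e on Cl8 at the transition state. The attacking nitrogen has a charge of -0.41 e on N7 at the reactant end of the path, against a charge of -0.29 e on N7 at the transition state. Between the two reacting molecules, partner A has given up 0.19 e of charge at the transition state, and partner B has taken up 0.19 e of charge at the transition state.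

How far have the two bonds come? The saddle point has N7-C9 with a bond order of 0.23 at the transition state and C9-Cl8 with a bond order of 0.38. N7-C9 has made 24% of its change in bond order, and C9-Cl8 has made 60% of its change in bond order. The forecaster's guess that bond breaking would lag does not hold: C9-Cl8 is ahead of N7-C9. On average the two forming and breaking bonds stand at 42% of their change in bond order. The blind forecast that the transition state would be central holds: the saddle point is central.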